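The phenyl member is drawn as `O=[c:4]1[o:6][n:5][c:7](-[c:3]2ccc(-c3ccccc3)nc2)[o:2]1>>O=[C:4]=[O:6].c1ccc(-c2cc[c:3]([N:5]=[C:7]=[O:2])cn2)cc1` and the tert-butoxy member as `CC(C)(C)Oc1cc[c:3](-[c:7]2[n:5][o:6][c:4](=O)[o:2]2)cn1>>CC(C)(C)Oc1cc[c:3]([N:5]=[C:7]=[O:2])cn1.O=[C:4]=[O:6]`. The two reactions drawn here belong to one class: read from left to right, each is a loss of carbon dioxide from a dioxazolone to an isocyanate (the Lossen type).

Common to both reactions is the reacting core, which carries the same labels in each drawing. A pyridine ring bears at its carbon C3 a five-membered ring whose atoms run C7, N5, O6, C4, O2 and back to C7. C7 is the ring carbon bonded to C3 and doubly bonded to N5, and C4 carries an exocyclic carbonyl oxygen. The same bonds change in both members. C3-N5 forms, so the pyridine carbon takes a nitrogen as its partner. C3-C7 breaks. N5-O6 breaks and C4-O2 breaks, which opens the five-membered ring at two places. C7-O2 rises to a double bond, and so does O6-C4. C4 leaves with O6 and its carbonyl oxygen as carbon dioxide. N5, C7 and O2 remain as an isocyanate chain, attached to C3 through N5.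

The one change in the drawing lies on the pyridine carbon across the ring from C3, the carbon next to the ring nitrogen. In the phenyl member this carbon bears a phenyl ring through a carbon-carbon bond. In the tert-butoxy member it bears an oxygen that carries a tert-butyl group. Three ring bonds separate this carbon from C3, so the group stands on no atom that gains or loses a bond and on no neighbour of one. Each isocyanate keeps its member's group at that position.

No lower barrier is named where the two lie within 1.0 kcal/mol; the kind of energy and the level stay the same throughout: electronic energy, at B3LYP-D3(BJ)/def2-SVP; one set of geometries, from the gas phase, serves both media; a barrier means, for both members, the height above the reactant at its lowest located minimum. For the phenyl member the barrier in the gas phase is 42.1 kcal/mol, for the tert-butoxy member it is 41.1 kcal/mol; at 1.0 kcal/mol apart the two are too close to call. The barriers in a conductor-like polarizable continuum model of acetonitrile are 41.7 kcal/mol for the phenyl member and 40.3 kcal/mol for the tert-butoxy member; the tert-butoxy member's is the lower by 1.4 kcal/mol. Set against the gas phase, the conductor-like model of acetonitrile moves the phenyl member's barrier by -0.4 kcal/mol and the tert-butoxy member's by -0.8 kcal/mol; the tert-butoxy member's barrier less the phenyl member's makes a gap of -1.0 kcal/mol before the change and of -1.4 kcal/mol after, a move of 0.4 kcal/mol. For the 269 pairs counted in this class, which 190 reactions make up, a gap moves by 0.4 kcal/mol in the median where a barrier moves by 0.7 kcal/mol (sizes alone), and by 0.9 kcal/mol or less in eight pairs of ten; among the 63 pairs with a called gap in the gas phase the order is the same in the conductor-like model of acetonitrile for 51, the other way round for none and too close to call for 12; the count takes in this pair too. For a further pair of this class, the gap in the conductor-like model of acetonitrile is usually found within 0.9 kcal/mol of the gap in the gas phase; a single barrier moves further, though by less than twice as much: 0.7 kcal/mol in the median against 0.4 kcal/mol; these numbers leave aside how near the continuum model comes to the truth. The gap of this pair moves by 0.4 kcal/mol, which lies within the 0.9 kcal/mol that covers eight cases of ten; and an order that cannot be called in the gas phase is called in the conductor-like model of acetonitrile: the lower barrier is the tert-butoxy member's.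

How often such an estimate holds was counted on some computed cases of the class; for further cases it may hold less often.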